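`C=C[C:2]#[N+:7][O-:6].FC(F)(F)/[N:3]=[CH:9]/c1ccccc1>>C=C[C:2]1=[N:7][O:6][C@H:9](c2ccccc2)[N:3]1C(F)(F)F`

`FC(F)(F)[C:2]#[N+:7][O-:6].FC(F)(F)/[N:3]=[CH:9]/c1ccccc1>>FC(F)(F)[C:2]1=[N:7][O:6][C@H:9](c2ccccc2)[N:3]1C(F)(F)F`

Read from left to right, both reactions drawn here are of one class: each is a 1,3-dipolar cycloaddition of a nitrile oxide to an imine.

One change separates the two drawings: the group on C2. The vinyl member has a vinyl group there, the trifluoromethyl member a trifluoromethyl group, and every other atom is common to both. Note to self: don't confuse that group with the other trifluoromethyl group, which sits on N3 of the imine in both members.

The left-hand molecule is the nitrile oxide: a chain of C2, N7 and O6, with C2-N7 drawn as a triple bond, a formal plus charge on N7 and a formal minus charge on O6. The right-hand molecule, identical in both members, is the imine: N3 double-bonded to C9, with a trifluoromethyl group on N3, and a phenyl ring and a hydrogen on C9.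

Two bonds form, the same two in both members: C2-N3 and O6-C9. No bond breaks outright. C2-N7 is drawn triple in the nitrile oxide and double in the product, N3-C9 double in the imine and single in the product, and the formal charges on N7 and O6 are gone.

C2 is one end of the new C2-N3 bond, and the changed group sits directly on it.

The products are five-membered rings running C2, N3, C9, O6, N7 and back to C2. The vinyl member's product has its vinyl group on C2, the trifluoromethyl member's product its trifluoromethyl group there, and in both C9 is a stereocentre bearing the phenyl ring.

For either member a barrier is the height above the separated molecules; both kinds of energy are computed on one set of geometries, optimised at B3LYP-D3(BJ)/def2-SVP, with the harmonic frequencies from there; the barriers are given at B3LYP-D3(BJ)/def2-SVP, in the gas phase, all of them; two barriers that lie 1.0 kcal/mol or less apart count as too close to call; zero-point-corrected means that the zero-point energy of the harmonic vibrations is added to the electronic energy.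

In electronic energy, the vinyl member has a barrier of 7.2 kcal/mol and the trifluoromethyl member one of 6.3 kcal/mol; at 0.9 kcal/mol apart the two are too close to call.

The vinyl member's barrier stands at 7.7 kcal/mol and the trifluoromethyl member's at 6.6 kcal/mol in the zero-point-corrected energy, a gap of 1.1 kcal/mol with the trifluoromethyl member as the lower.

Going from electronic energy to the zero-point-corrected energy, the barrier of the vinyl member moves by +0.5 kcal/mol, that of the trifluoromethyl member by +0.3 kcal/mol; the gap between the two, counted as the trifluoromethyl member's barrier less the vinyl member's, changes from -0.9 kcal/mol to -1.1 kcal/mol, by 0.2 kcal/mol.

Across 70 counted pairs of 61 reactions in this class, the same change of the kind of energy moves a barrier by 1.0 kcal/mol in the median and a pair's gap by 0.4 kcal/mol, sizes without sign; eight of ten gaps move by 0.7 kcal/mol or less; among the 59 pairs with a called gap in electronic energy the order is the same in the zero-point-corrected energy for 58, the other way round for none and too close to call for 1; the count takes in this pair too.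

When a further pair of the class is taken up, what the gap is in electronic energy serves as the estimate in the zero-point-corrected energy, and eight of ten stay within 0.7 kcal/mol of that; a barrier by itself moves by 1.0 kcal/mol in the median, at least twice as far as a gap (0.4 kcal/mol); how true the harmonic treatment is lies outside these numbers.

This pair's gap moves by 0.2 kcal/mol, within the allowance of 0.7 kcal/mol; in electronic energy the two are too close to call; in the zero-point-corrected energy the trifluoromethyl member has the lower barrier.

How often such an estimate holds was counted on some computed cases of the class; for further cases it may hold less often.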